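What does the transition state of this step look like, and what does it cost to reach it? Here is the reaction as drawn, with labels on the reacting atoms: `c12ccccc2c(Cn2c3c([nH]c(=O)[nH]c3=O)[nH]/c2=N/CC[OH:9])ccc1.[C:4](C(C)C)([n+:8]1ccc(N2CCCC2)cc1)=O.CC(C)C([O-:5])=O>>c1(/[nH]c2[nH]c([nH]c(=O)c2n1Cc1cccc2ccccc21)=O)=N\CC[O:9][C:4](=O)C(C)C.CC(C)C([OH:5])=O.c1c[n:8]ccc1N1CCCC1`

The step is an acyl transfer from an acyl pyridinium ion to an alcohol, with a carboxylate taking the proton.

Read the structures with me. Which bonds have to change? Compare the two sides. On the left O9 carries H9; on the right O9 is bonded to C4 and the former H9 sits on O5. So O9-C4 forms and H9-O5 forms. On the left C4 is bonded to N8; on the right N8 is a neutral ring nitrogen. So C4-N8 breaks, and O9-H9 breaks as well.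

What sits on these atoms? C4 is a carbonyl carbon with an isopropyl group beside it. N8 is the ring nitrogen of the isobutyryl pyrrolidinopyridinium and bears the formal positive charge, with the pyrrolidine ring para to it. O5 belongs to the isobutyrate and bears the formal negative charge. O9 is the oxygen of a hydroxyl group at the end of a two-carbon chain. That chain hangs on the nitrogen doubly bonded to the five-membered ring of the substrate, and the naphthylmethyl group stands on a nitrogen of that same ring.

Now the open questions. How far apart are O9 and C4 at the transition state? How long is C4-N8 there? And where does H9 stand between O9 and O5?

Take the reactant for comparison: it has C4-N8 at 1.47 Å at the path's start and an O9-H9 distance of 0.99 Å at the reactant end. The saddle point shows an O9-C4 length of 1.80 Å and H9-O5 at 1.24 Å and C4-N8 at 1.56 Å and O9-H9 at 1.17 Å. In the product you find an O9-C4 distance of 1.35 Å at the path's end and an H9-O5 distance of 0.98 Å at the product end.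

What about the bonding at the transition state? GFN2-xTB yielded the bond orders, of Wiberg's kind. On the forming side, the optimised structure carries an O9-C4 bond order of 0.46 at the saddle point and an H9-O5 bond order of 0.38. On the breaking side, it carries a C4-N8 bond order of 0.77 and an O9-H9 bond order of 0.45.

So what does the step cost?

The origin of both energies and geometries is OrbMol v2, which is a neural network potential. The potential approximates ωB97M-V/def2-TZVPD. A small network trained on like steps at the potential's target DFT level corrected each electronic energy.

Energies are gas-phase electronic energy, measured from the starting minimum; in that minimum the molecules form one complex.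

The calculation assigns this step a 6.6 kcal/mol barrier. And the energy balance? For that you have a reaction energy of -20.9 kcal/mol between the path's two minima, the products staying together as one complex. The barrier counts from one arrangement and conformer of the partners, and a lower one may exist. The electronic energies contain no zero-point energy, and a hydrogen moves in this step. At the end of this path the pyridine has left the carbon; a shallow tetrahedral adduct on the way is not ruled out at the reference level.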